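`COC(=O)C[C:7](=[O:9])[SiH:4](C)C>>COC(=O)C[C:7][O:9][SiH:4](C)C`

`C[SiH:4](C)[C:7](c1ccncc1)=[O:9]>>C[SiH:4](C)[O:9][C:7]c1ccncc1`

One class holds both reactions shown: taken from left to right as drawn, either one is a 1,2-shift of silicon from carbon to oxygen in an acylsilane.

Both reactions share one core: a carbonyl carbon C7, its oxygen O9, and a silicon atom Si4 that bears two methyl groups and one hydrogen. The left-hand side of each reaction is an acylsilane, in which C7 is bonded to Si4, doubly bonded to O9 and also bonded to the group that varies. The right-hand side is an isomer in which O9 links C7 to Si4, and C7 is bonded to O9 and to the varied group alone. Si4-O9 is the new bond on the right-hand side, Si4-C7 is lost, and C7-O9 drops to a single bond. The one group changed is the substituent on C7, an atom whose bonds change, and it stands on C7 on both sides. In the (methoxycarbonyl)methyl member, a methylene carbon is bonded directly to C7, and the ester group is attached to that methylene carbon. In the 4-pyridyl member, a carbon of a six-membered ring is bonded directly to C7, and the ring nitrogen stands opposite that carbon in the ring.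

For both members the reaction energy is taken between the reactant and the product, each at its lowest located minimum, right-hand side less left-hand side; the reaction energies compared come from the single level B3LYP-D3(BJ)/def2-SVP, for the gas phase; structures are not part of the comparison: reactants and products are those of B3LYP-D3(BJ)/def2-SVP, and so are the harmonic frequencies; lower means further towards the negative; at 1.0 kcal/mol or less apart, two reaction energies are too close to call; the conditions behind a free energy are an ideal gas at 1 atm for each molecule, and 298.15 K. The (methoxycarbonyl)methyl member has a reaction energy of 32.3 kcal/mol in electronic energy, the 4-pyridyl member one of 31.2 kcal/mol: a difference of 1.1 kcal/mol, and the 4-pyridyl member lies lower. The reaction energies in free energy are 31.1 kcal/mol (the (methoxycarbonyl)methyl member) and 30.2 kcal/mol (the 4-pyridyl member); with a difference of 0.9 kcal/mol no lower member is named. The 4-pyridyl member's reaction energy less the (methoxycarbonyl)methyl member's equals the energy of an exchange on paper, in which the 4-pyridyl member's reaction runs forwards and the (methoxycarbonyl)methyl member's backwards. From electronic energy to free energy, -1.2 kcal/mol is the shift of the (methoxycarbonyl)methyl member's reaction energy and -1.0 kcal/mol that of the 4-pyridyl member's; the difference was -1.1 kcal/mol and becomes -0.9 kcal/mol: a change of 0.2 kcal/mol. For this class the count runs over 98 pairs, which draw on 80 reactions: signs aside, the median is 0.8 kcal/mol for a reaction energy's shift and 0.4 kcal/mol for a difference's change, and 0.6 kcal/mol bounds the change in eight pairs out of ten; a lower member is named in electronic energy in 47 pairs; in free energy that member stays lower in 41, gives way in none, and the call is too close in 6; the pairs counted for the class include this pair. If a pair is a new one of this class, carry the difference in electronic energy over unchanged; eight times out of ten the difference in free energy lies within 0.6 kcal/mol of that; of the 47 ranked pairs the ranking survives in 41; a difference changes by 0.4 kcal/mol in the median, a reaction energy on its own shifts by 0.8 kcal/mol: at least twice as much; the accuracy of the harmonic treatment is not what these counts test. This pair's own difference changes by 0.2 kcal/mol between the two settings, within the rule's 0.6 kcal/mol; the 4-pyridyl member lies lower in electronic energy, while in free energy no lower member can be named.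

How often such an estimate holds was counted on some computed cases of the class; for further cases it may hold less often.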